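In `C[N+:8](C)([CH2:3][C:9](Cl)=[CH2:7])[O-:4]>>C[N:8](C)[O:4][CH2:7][C:9](Cl)=[CH2:3]`, N8 carries the formal positive charge and bears two methyl groups, the formally negative oxygen O4 and the methylene carbon C3. C3 is joined to C9, which bears a chlorine atom and a double bond to the terminal methylene carbon C7. As drawn, from left to right, this step is a [2,3]-Meisenheimer rearrangement of an allylic amine oxide. In the reactant, the atoms O4, N8, C3, C9 and C7 form an open chain, with O4 and C7 at its two ends. The new bond C7-O4 forms and C3-N8 breaks. C9-C3 rises to a double bond, and C7-C9 drops to a single bond. The product carries no formal charges: O4 now links N8 to C7, and C3 is now the terminal methylene carbon on C9. Both barriers count from the reactant at its lowest located minimum, at B3LYP-D3(BJ)/def2-SVP in the gas phase, with geometries and harmonic frequencies of that level; in this class one molecule passes through the saddle point. A barrier with zero-point energy is the electronic barrier plus the change in the energy that vibrations retain at absolute zero. This step's barrier goes from 10.6 kcal/mol in electronic energy to 9.1 kcal/mol with zero-point energy: by -1.5 kcal/mol. In the 91 steps counted for this class the median correction is -1.5 kcal/mol, four in five from -1.9 kcal/mol to -0.9 kcal/mol; this step's correction lies inside that range. Expect a further step's barrier with zero-point energy to be its electronic barrier less 1.5 kcal/mol, with a margin of 0.6 kcal/mol, as in at least four of five counted steps of the class. Applied here the rule yields 9.1 kcal/mol, the calculation 9.1 kcal/mol; that leaves 0.0 kcal/mol, which is inside the margin. With the geometries unchanged, a better level, ωB97M-V/def2-TZVP, gives this step an electronic barrier of 21.6 kcal/mol.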